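`CC[C:4]#[N+:3][O-:5].C[C:9]#[C:7]Br>>CC[c:4]1[n:3][o:5][c:7](Br)[c:9]1C`

`CC[C:4]#[N+:3][O-:5].CC[C:7]#[C:9]C>>CC[c:4]1[n:3][o:5][c:7](CC)[c:9]1C`

The two reactions shown share their class: either one, taken from left to right as drawn, is a 1,3-dipolar cycloaddition of a nitrile oxide to an alkyne.

In both members the same molecule stands on the left-hand side as one of two partners: `CC[C:4]#[N+:3][O-:5]`, with a triple bond between C4 and N3, a formal positive charge on N3 and a formal negative charge on O5. Its partner in each member is an alkyne, with a triple bond between C7 and C9 and a methyl group on C9: `C[C:9]#[C:7]Br` in the bromo member, `C[C:9]#[C:7]CC` in the ethyl member. On the right-hand side of each reaction stands one molecule, `CC[c:4]1[n:3][o:5][c:7](Br)[c:9]1C` in the bromo member and `CC[c:4]1[n:3][o:5][c:7](CC)[c:9]1C` in the ethyl member, with a ring of five atoms: C4, N3, O5, C7 and C9. Two bonds are new in both products: C4-C9 forms between the carbon of the nitrile oxide and the alkyne carbon that bears the methyl group, and O5-C7 forms between the oxygen and the other alkyne carbon. Gone from the left-hand side are the triple bonds C4-N3 and C9-C7, whose atom pairs stand in the ring on the right-hand side, and the formal charges on N3 and O5. The one group changed is the group on C7: a bromine atom in the bromo member, an ethyl group in the ethyl member. On both sides of each reaction it sits directly on C7, an atom whose bonds change.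

The level B3LYP-D3(BJ)/def2-SVP and the gas phase are common to the four reaction energies; structures are not part of the comparison: reactants and products are those of B3LYP-D3(BJ)/def2-SVP, and so are the harmonic frequencies; both reaction energies are defined alike: the difference between the separate, relaxed molecules of the two sides, with the left-hand side subtracted; a difference of 1.0 kcal/mol or less is too close to call; above that, the lower reaction energy is the more negative or less positive one; in the free energies the temperature is 298.15 K and each molecule is an ideal gas at 1 atm; two molecules end as one in both reactions: translation and rotation are given up for vibration, a loss of entropy that the free energy counts and the electronic energy does not.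

In electronic energy, -81.5 kcal/mol is computed as the reaction energy of the bromo member, -79.5 kcal/mol as that of the ethyl member: the bromo member is lower in reaction energy by 2.0 kcal/mol.

In free energy the bromo member shows a reaction energy of -64.7 kcal/mol, the ethyl member one of -60.9 kcal/mol; the bromo member's reaction energy is the lower of the two, by 3.8 kcal/mol.

On paper, the ethyl member's reaction forwards and the bromo member's backwards add up to an exchange, whose energy is the ethyl member's reaction energy less the bromo member's.

From electronic energy to free energy, +16.8 kcal/mol is the shift of the bromo member's reaction energy and +18.6 kcal/mol that of the ethyl member's; the difference reads +2.0 kcal/mol in electronic energy and +3.8 kcal/mol in free energy and so changes by 1.8 kcal/mol.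

In this class, where 245 pairs of 172 reactions are counted, by size, reaction energies shift by 17.8 kcal/mol in the median and differences change by 0.7 kcal/mol; eight in ten differences change by no more than 1.3 kcal/mol; for the 156 pairs that can be ranked in electronic energy, the ranking in free energy is the same in 143, reversed in none and too close to call in 13; this pair is one of the pairs counted for the class.

If a pair is a new one of this class, carry the difference in electronic energy over unchanged; eight times out of ten the difference in free energy lies within 1.3 kcal/mol of that; in 143 of the 156 ranked pairs the lower member stays the same; single reaction energies are shifted at least twice as much, 17.8 kcal/mol against 0.7 kcal/mol in the median; the accuracy of the harmonic treatment is not what these counts test.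

This pair's own difference changes by 1.8 kcal/mol between the two settings, outside the rule's 1.3 kcal/mol; and the bromo member keeps the lower reaction energy from electronic energy to free energy.

How often such an estimate holds was counted on some computed cases of the class; for further cases it may hold less often.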